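Notes to self on the loss of dihydrogen from the ring methylene next to nitrogen. What the forecaster could see: the drawn structures, the list of bonds that change, the level and the medium. What it could not see: any number from the calculation.

The structures come to this. The reactant `O=C1[C@@H](O)C[NH:4][CH2:5]1` is a five-membered ring with a ketone, a hydroxyl group on the carbon beside the ketone, and an amine nitrogen N4. C5 is the methylene carbon that sits between N4 and the carbonyl carbon, and it carries both H5a and H5b. In the step, C5-H5b breaks, C5-H5a breaks, and H5b-H5a forms. Both hydrogens come off the same carbon, so the reacting atoms C5, H5a and H5b make a ring of three atoms at the transition state. The products are `[H][H]` and `[O-]C1=[C+:5][NH:4]C[C@@H]1O`, where C5 is drawn with a formal positive charge and the former carbonyl oxygen with a formal negative one.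

Now the forecast. The forecaster reasoned that C5 ends up as a divalent carbon, helped from one side by the lone pair on nitrogen and from the other by the neighbouring carbonyl group. It reasoned that trading two carbon-hydrogen bonds for one bond between the hydrogens should still cost a great deal of energy. The forecaster assumed that the reverse insertion into dihydrogen would meet almost no barrier, so the forward barrier should lie only somewhat above the reaction energy. The amino group was expected to bring the barrier down compared with a plain methylene, and the carbonyl group was expected to help a bit further. The forecaster concluded that an easy reverse step should put the transition state late, with both carbon-hydrogen bonds stretched. It also expected the elimination to be uneven, with one hydrogen moving like a hydride toward the other, so the two breaking bonds should differ in length. Its guess made C5-H5b the longer of the two and C5-H5a the shorter.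

Geometry next. Before anything moves, the calculation gives a C5-H5b distance of 1.11 Å at the reactant end of the path and a C5-H5a distance of 1.10 Å. At the saddle point it gives H5b-H5a at 1.00 Å and C5-H5b at 1.26 Å and C5-H5a at 1.89 Å at the transition state. For the two breaking bonds side by side, C5-H5a at the transition state, 1.89 Å, is longer than C5-H5b, 1.26 Å. The free dihydrogen ends with an H5b-H5a distance of 0.76 Å at the product end of the path. The saddle point has a single imaginary frequency of 1048i cm-1, and H5b-H5a makes up 50% of the stretching of the three forming and breaking bonds in the imaginary mode.

How far has each bond gone? A convention to fix for these notes: by bond order is meant the Wiberg bond order in the IAO basis, by charge the IAO charge, at B3LYP-D3(BJ)/def2-SVP. In these terms the calculation finds that the bond order of C5-H5b at the transition state, 0.58, is larger than that of C5-H5a, 0.39. The new bond shows up as H5b-H5a with a bond order of 0.36 at the transition state. As progress, C5-H5a stands at 59% of its change in bond order, while C5-H5b stands at 37% of its change in bond order. Over the set, on average the three forming and breaking bonds stand at 44% of their change in bond order. The neighbouring ring bond takes part too: the calculation gives N4-C5 with a bond order of 1.41. On the hydride question, the charges to keep in mind are 0.15 e on H5a at the reactant end of the path and then -0.11 e on H5a at the transition state. For the other hydrogen the calculation gives 0.15 e on H5b. As for the course of the path, along the path the bonds change in one stage.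

Energies now, with the convention set down once: what follows is electronic energy at ωB97M-V/def2-TZVP on geometries from B3LYP-D3(BJ)/def2-SVP in the gas phase wherever nothing else is named, with each barrier counted from the minimum at the reactant end of the path. The calculation gives a barrier of 85.5 kcal/mol in electronic energy above the minimum at the reactant end of the path at ωB97M-V/def2-TZVP//B3LYP-D3(BJ)/def2-SVP in the gas phase. The far end of the path lies at a reaction energy of 62.6 kcal/mol in electronic energy between the minima at the two ends of the path at ωB97M-V/def2-TZVP//B3LYP-D3(BJ)/def2-SVP in the gas phase. To see how the choice of functional plays in: on this one geometry the barrier in electronic energy above the minimum at the reactant end of the path in the gas phase comes to 78.2 kcal/mol at B3LYP-D3(BJ)/def2-SVP, 87.6 kcal/mol at M06-2X/def2-TZVP and 85.5 kcal/mol at ωB97M-V/def2-TZVP.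

Verdicts, item by item. On the height of the climb: the blind forecast of 80.0 kcal/mol for the barrier in electronic energy above the minimum at the reactant end of the path at ωB97M-V/def2-TZVP//B3LYP-D3(BJ)/def2-SVP in the gas phase came out 5.5 kcal/mol too low. On where the saddle point lies along the path: the blind forecast that the transition state would be late does not hold: this is a central transition state. On the bond to H5b: the blind forecast of 1.75 Å for C5-H5b at the transition state came out 0.49 Å too long. On the bond to H5a: the forecast of 1.45 Å for C5-H5a came out 0.44 Å too short.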